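How does this ether rearrange, and how high is the barrier on the way?

Let us begin with the drawing: `C/[CH:1]=[CH:2]\[CH2:6][O:5]/[CH:9]=[CH:3]/N1CCCC1>>C[C@H:1]([CH:2]=[CH2:6])[C@@H:3](N1CCCC1)[CH:9]=[O:5]`. On the left, a methyl group sits on C1, and C1 is doubly bonded to C2. C2 carries the methylene carbon C6, and C6 is joined to the ether oxygen O5. On the other side of O5 stands C9, doubly bonded to C3, and C3 bears the nitrogen of a pyrrolidine ring, a saturated ring of five atoms. So the reactant holds an open chain of six atoms, C1, C2, C6, O5, C9 and C3, with a double bond at each end. As drawn, the methyl group and C6 stand cis across the double bond at C1, while O5 and the nitrogen stand trans across the double bond at C3.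

Now read the right-hand side and see what has changed. C1 and C3, the two ends of the chain, are joined there, so the C3-C1 bond forms. O5 has lost its link to the methylene carbon: the O5-C6 bond breaks in the same step. C9-O5 rises to a double bond, which makes C9 the carbon of an aldehyde group. C6-C2 rises to a double bond too, and this gives a vinyl group on C1. C3-C9 and C2-C1 each drop to a single bond. That makes one bond formed, one broken and four changed in order. In the product, C1 carries the methyl group, the vinyl group and a hydrogen, and C3 carries the nitrogen, the aldehyde group and a hydrogen, so two neighbouring stereocentres stand where the chain ends met. At the saddle point the reacting atoms form a ring of six atoms, in a chair shape.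

How high is that saddle point? Each number in a solvent rests on single points at the gas-phase geometries, in electronic energy at B3LYP-D3(BJ)/def2-SVP, and is set against the gas phase; the barrier is counted from the minimum at the reactant end of the path; up to 0.5 kcal/mol counts as about the same. The calculation finds a barrier of 20.6 kcal/mol in the gas phase. For acetonitrile, the conductor-like model lowers the barrier by 1.9 kcal/mol; SMD lowers it by 1.0 kcal/mol. For toluene, the conductor-like model lowers the barrier by 1.0 kcal/mol; SMD lowers it by 0.3 kcal/mol: the second counts as about the same as in the gas phase. In the conductor-like model the barrier comes out 0.9 kcal/mol lower in acetonitrile than in toluene. Charges are IAO charges. The labelled atoms are the six chain atoms C1, C2, C6, O5, C9 and C3 as drawn, and at them the C3-C1 bond forms, the O5-C6 bond breaks, C9-O5 and C6-C2 rise to double bonds, and C3-C9 and C2-C1 drop to single bonds. At the transition state the labelled atoms bear 0.21 e more charge, signs aside, than at the reactant end of the path. In every 100 steps computed alike whose labelled atoms bear over 0.10 e more charge, signs aside, at the transition state, acetonitrile in the conductor-like model lowers the barrier in 64, raises it in 16 and leaves it about the same in 20: this step belongs to the 64 with the lower barrier; in SMD acetonitrile lowers this step's barrier. For steps of this kind the more reliable ωB97M-V/def2-TZVP puts the gas-phase barrier about 6 kcal/mol higher than B3LYP-D3(BJ)/def2-SVP does, which would make it about 27 kcal/mol for this step.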